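Which bonds have to change in `Fc1ccc([CH:5]=[O+:6][BH3-:9])cc1>>Fc1ccc([CH2:5][O:6][BH2:9])cc1`, and how high is the barrier to that change?

Begin with the two bonds that are made and broken: H9-C5 has to form and B9-H9 has to break. The step drawn here, read from left to right, is a hydride shift from boron to carbon in the Lewis adduct of a borane and a carbonyl compound.

Look at the left side of the arrow. The carbonyl part is a benzene ring with a fluorine atom on one carbon and C5 on the carbon opposite. C5 is joined to that ring, bears one hydrogen of its own and is double-bonded to O6. O6 is the carbonyl oxygen, and its third bond goes to B9, the boron of the borane part. B9 bears three hydrogens, and H9 is one of them. The formal negative charge stands on B9 and the formal positive charge on O6. Read along the connections, the reacting atoms form a chain of C5, O6, B9 and H9, with C5 and H9 at its two ends.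

The two other hydrogens on B9 and the hydrogen on C5 stay where they are drawn. The fluorine atom and the six ring carbons stand apart from the chain, and the ring's bonds are drawn unchanged on both sides of the arrow.

Now the right side. The new bond H9-C5 gives C5 a second hydrogen, and C5-O6 drops to a single bond, leaving C5 with four single bonds. O6 and B9 bear no formal charge, and B9 now has three bonds: two to hydrogen and one to O6.

Both barriers count from the reactant at its lowest located minimum, at B3LYP-D3(BJ)/def2-SVP in the gas phase, with geometries and harmonic frequencies of that level; in this class one molecule passes through the saddle point. Added here is the change in zero-point energy, the energy that a molecule's vibrations keep even at absolute zero. This reaction's barrier: 15.8 kcal/mol in electronic energy, 14.8 kcal/mol with zero-point energy; the correction is -1.0 kcal/mol. 177 reactions of the class are counted: their median correction is -0.9 kcal/mol, and four of five run from -1.2 kcal/mol to -0.7 kcal/mol. What to try on a further reaction of the class: take off 0.9 kcal/mol, allow a margin of 0.3 kcal/mol; at least four cases in five stayed inside that. Here: 14.9 kcal/mol with the median correction, 14.8 kcal/mol by the calculation: 0.1 kcal/mol apart, inside the margin.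

How often such an estimate holds was counted on some computed cases of the class; for further cases it may hold less often.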